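A: The forecaster could see the structures, the bonds that change, the level and the medium, and it could see no number of the calculation.

B: Then start where it started. What is the step?

A: Here it is: `CS[C:4](=[S:5])[O:9][CH2:8][CH2:3]c1ccccc1F>>CS[C:4]([SH:5])=[O:9].Fc1ccccc1[CH:3]=[CH2:8]`

As drawn, from left to right, this step is a Chugaev elimination.

B: Walk me through the reactant, atom by atom.

A: The reactant is `CS[C:4](=[S:5])[O:9][CH2:8][CH2:3]c1ccccc1F`. C4 carries a methylthio group, a double bond to S5 and a single bond to O9. O9 is joined to the methylene carbon C8, C8 is joined to C3, and C3 bears H3 and the ortho-fluorophenyl ring.

B: And what comes out at the other side?

A: The two products are `CS[C:4](=[O:9])[SH:5]` and `[CH2:8]=[CH:3]c1ccccc1F`. H3 leaves C3 and ends up on S5, so the H3-S5 bond forms and H3-C3 breaks. C8-O9 breaks as well. On the drawn products, C3-C8 rises to a double bond, O9-C4 rises to a double bond, and C4-S5 drops to a single bond.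

B: How did the forecaster picture that?

A: The forecaster reasoned that S5 would reach over to H3 through a six-membered cyclic transition state. It pictured O9 keeping its electrons and ending as a carbonyl oxygen. It argued that no charged intermediate would be needed.

B: And the ring on C3?

A: The forecaster expected that ring to delocalize the character developing at C3 as the C3-H3 bond stretched. It reasoned that conjugation of the emerging double bond with the ring should lower the barrier further. It thought the methylthio group would make S5 a soft, fairly basic acceptor for H3.

B: The fluorine?

A: The forecaster judged the ortho fluorine a remote perturbation. From there it guessed a value for the barrier in free energy.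

B: What did it guess for the geometry?

A: It expected C8-O9 to be substantially stretched at the transition state. It guessed a value for H3-S5 as well, and it expected C3-H3 to be only modestly extended. The forecaster concluded that breaking and forming would both be under way and unfinished, and it called the transition state central.

B: Now the calculation. Where do the energies land?

A: Unless something else is named, an energy here is a free energy (low modes after Grimme, 1 atm) at ωB97M-V/def2-TZVP on geometries from B3LYP-D3(BJ)/def2-SVP in the gas phase, and a barrier is counted from the reactant at its lowest located minimum. For the step as a whole, the calculation gives a -6.2 kcal/mol reaction energy in free energy (low modes after Grimme, 1 atm) between the separate, relaxed molecules of the two sides at ωB97M-V/def2-TZVP//B3LYP-D3(BJ)/def2-SVP in the gas phase. The climb to the transition state comes out as a barrier of 40.1 kcal/mol in free energy (low modes after Grimme, 1 atm) above the reactant at its lowest located minimum at ωB97M-V/def2-TZVP//B3LYP-D3(BJ)/def2-SVP in the gas phase. The blind forecast of 32.0 kcal/mol for the barrier in free energy (low modes after Grimme, 1 atm) above the reactant at its lowest located minimum at ωB97M-V/def2-TZVP//B3LYP-D3(BJ)/def2-SVP in the gas phase was 8.1 kcal/mol too low.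

B: Next the bond to oxygen. How does it stretch?

A: The computed path opens with C8-O9 measuring 1.44 Å at the reactant end of the path and arrives at C8-O9 measuring 2.00 Å at the transition state. The forecast of 2.00 Å for C8-O9 was exactly right, which counts as a hit.

B: And the bond to sulfur?

A: The path closes with H3-S5 measuring 1.35 Å at the product end of the path, and the optimised transition state has H3-S5 measuring 1.77 Å at the transition state. The forecast of 1.65 Å for H3-S5 was 0.12 Å too short.

B: What of the hydrogen's old bond?

A: That one runs from H3-C3 measuring 1.10 Å at the reactant end of the path to H3-C3 measuring 1.27 Å at the transition state. The atoms of the transfer stay in a tight arrangement, with an angle H3-C3-C8-O9 of -10° at the transition state.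

B: How far have the bonds come in electronic terms?

A: Bond orders are Wiberg bond orders in the IAO basis and charges are IAO charges, at B3LYP-D3(BJ)/def2-SVP. For the forming bond, the transition state has an H3-S5 bond order of 0.35 at the transition state. The bond order of H3-C3 at the transition state, 0.54, is larger than that of C8-O9, 0.36. Around the ring, the same structure shows a C3-C8 bond order of 1.31 at the transition state, an O9-C4 bond order of 1.49 and a C4-S5 bond order of 1.30.

B: Do the charges move on the heteroatoms?

A: Oxygen goes from -0.30 e on O9 at the reactant end of the path to -0.41 e on O9 at the transition state. Sulfur goes from -0.20 e on S5 at the reactant end of the path to -0.16 e on S5 at the transition state.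

B: And the progress of each bond?

A: Along the path the bonds change in one stage. H3-S5 has covered 37% of the way to its product bond order at the transition state, H3-C3 has covered 43% of the way to its product bond order, and C8-O9 has covered 60% of the way to its product bond order. At the transition state, C8-O9 is further along than H3-S5, and at the transition state, C8-O9 is further along than H3-C3. On average the three forming and breaking bonds stand at 46% of their change in bond order at the transition state. The blind forecast that the transition state would be central holds: this is a central transition state.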